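Question: for `[CH2:5]=[N+:7]=[N-:3].C[C:2]#[C:8]c1ccco1>>C[C:2]1=[C:8](c2ccco2)[CH2:5][N:7]=[N:3]1`, what does "the barrier" mean, and which numbers can stand under that name?

Answer: the bonds to be made are C5-C8 and N3-C2. Other drawn bonds change as well: C5-N7 drops to a single bond, and the triple bond C8-C2 becomes a double bond. C5 is the methylene end of the diazo compound and N3 its terminal nitrogen, while C2 and C8 are the alkyne carbons, with C2 bearing the methyl group and C8 the furan ring. The atoms C2, C8, C5, N7 and N3 make up the new ring of five atoms in the product. As drawn, from left to right, this step is a 1,3-dipolar cycloaddition of a diazo compound to an alkyne.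

Three things are open. How high does the saddle point stand above the separated molecules? What becomes of that height as one kind of energy gives way to the next? And what does the choice of standard state do to a free energy?

Unless the sentence names something else, read every energy as electronic energy at ωB97M-V/def2-TZVP on geometries from B3LYP-D3(BJ)/def2-SVP in the gas phase and every barrier as measured from the separated molecules. The calculation finds a barrier that comes to 16.0 kcal/mol above the separated molecules, in electronic energy at ωB97M-V/def2-TZVP//B3LYP-D3(BJ)/def2-SVP in the gas phase. The walk through the kinds of energy starts here. Zero-point energy comes next, with a barrier that comes to 17.6 kcal/mol above the separated molecules, in electronic energy with zero-point energy at ωB97M-V/def2-TZVP//B3LYP-D3(BJ)/def2-SVP in the gas phase. Enthalpy is the following kind, with a barrier that comes to 16.8 kcal/mol above the separated molecules, in enthalpy at ωB97M-V/def2-TZVP//B3LYP-D3(BJ)/def2-SVP in the gas phase. Free energy then brings a barrier that comes to 29.4 kcal/mol above the separated molecules, in free energy (harmonic, 1 atm) at ωB97M-V/def2-TZVP//B3LYP-D3(BJ)/def2-SVP in the gas phase. With the low modes treated after Grimme, the step has a barrier that comes to 29.4 kcal/mol above the separated molecules, in free energy (low modes after Grimme, 1 atm) at ωB97M-V/def2-TZVP//B3LYP-D3(BJ)/def2-SVP in the gas phase.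

For dissolved molecules, the standard state of a free energy is a fixed reference concentration of each species, where a gas takes a fixed reference pressure. Counted that way, the harmonic treatment gives a barrier that comes to 27.5 kcal/mol above the separated molecules, in free energy (harmonic, 1 M) at ωB97M-V/def2-TZVP//B3LYP-D3(BJ)/def2-SVP in the gas phase. The low-mode treatment gives a barrier that comes to 27.5 kcal/mol above the separated molecules, in free energy (low modes after Grimme, 1 M) at ωB97M-V/def2-TZVP//B3LYP-D3(BJ)/def2-SVP in the gas phase.

Where does the step lead? It leads to the ring of `CC1=C(c2ccco2)CN=N1`. The step shows a reaction energy that comes to -50.7 kcal/mol between the minima at the two ends of the path, in electronic energy at B3LYP-D3(BJ)/def2-SVP in the gas phase. The step has a reaction energy that comes to -55.1 kcal/mol between the minima at the two ends of the path, in electronic energy at ωB97M-V/def2-TZVP//B3LYP-D3(BJ)/def2-SVP in the gas phase.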